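The bonds to be made and broken in `C[C:7](C)=[CH:1][CH2:9][S@:8](C)=[O:5]>>C[C:7](C)([CH:1]=[CH2:9])[O:5][S:8]C` are one each: C7-O5 forms and C9-S8 breaks. The step drawn here, read from left to right, is a [2,3]-sigmatropic rearrangement of an allylic sulfoxide or selenoxide (the Mislow-Evans type).

The reactant, `C[C:7](C)=[CH:1][CH2:9][S@:8](C)=[O:5]`, is an open chain. C7 carries two methyl groups and no hydrogen, and it stands at one end of the carbon-carbon double bond. C1, at the other end of that double bond, carries one hydrogen. C9 is a methylene group, joined to C1 on one side and to S8 on the other. S8 bears a methyl group and O5, with sulfur and oxygen drawn as doubly bonded, and S8 is drawn as a stereocentre. O5 has S8 as its one neighbour.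

The product, `[CH2:9]=[CH:1][C:7](C)(C)[O:5][S:8]C`, is an open chain as well. C7 now bears O5, C1 and the same two methyl groups. C1 and C9 make up a vinyl group that ends in a methylene. O5 stands between C7 and S8, and S8 has O5 and its methyl group as its two neighbours. As drawn, the product carries no stereocentre at S8, and C7, with its two methyl groups, is none either.

Beside the bond that forms and the bond that breaks, three bonds change order as drawn. C1-C9 rises to a double bond. C7-C1 drops to a single bond. S8-O5 drops to a single bond. The carbon-carbon double bond thus moves along the three-carbon unit, away from the carbon with the two methyl groups and toward the methylene. The sulfur leaves C9, at one end of that unit, and its oxygen arrives at C7, at the other end, while remaining attached to S8. The three methyl groups keep their attachments throughout: two on C7 and one on S8. At the saddle point the reacting atoms C7, C1, C9, S8 and O5 form a ring of five atoms.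

Counted from the minimum at the reactant end of the path, the energies are electronic, at B3LYP-D3(BJ)/def2-SVP in the gas phase; how far a bond has come is measured by the share made of its change in Wiberg bond order from end to end of the path. The barrier comes to 11.6 kcal/mol, the reaction energy to -8.0 kcal/mol. The saddle point in numbers: C7-O5 2.14 Å (bond order 0.29) and C9-S8 2.49 Å (bond order 0.34). 45%: so far, on the mean, the two forming and breaking bonds have come at the saddle point; over 43 steps of the class, computed alike, the median is 45%, and the middle eight tenths run from 39% to 48%: this step lies inside that span. Halved at the median of their reaction energies, -10.6 kcal/mol, these steps show a median of 42% at the saddle points of the more downhill half and of 47% in the other half: in this class the bonds have come less far at the saddle points of the more downhill steps; this step is of the less downhill half. Three classes, computed alike and ordered by their median reaction energies, each with that median and, behind it, the median of how far the bonds have come at its saddle points: 123 steps of the kind a 1,3-dipolar cycloaddition of an azomethine imine to an alkene: -37.4 kcal/mol, 31%; this step's own class, 43 steps: -10.6 kcal/mol, 45%; 382 steps of the kind a cheletropic loss of carbon monoxide from a cyclic ketone to a diene: +28.9 kcal/mol, 58%. On a next step of this step's class allow for 6 points to either side of the class's median: eight of ten or more of its steps lie within that; less far the more downhill that next step is. Oxidised sulfur needs a larger basis than def2-SVP. B3LYP-D3(BJ)/def2-SVP puts this step's barrier too low: on the same geometries ωB97M-V/def2-TZVP gives 24.3 kcal/mol. For steps of this kind ωB97M-V/def2-TZVP puts the reaction energy about 10 kcal/mol higher than B3LYP-D3(BJ)/def2-SVP does, which would make it about +2 kcal/mol for this step. In electronic energy the step is therefore uphill, not downhill. At ωB97M-V/def2-TZVP the median reaction energy for this step's class would be about -2 kcal/mol in place of -10.6 kcal/mol. In solution an allylic sulfoxide is as a rule more stable than its sulfenate, so that rearrangement usually runs slightly uphill.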